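Bonds that change in `O=Cc1cccc([C:8]2=[CH:4][C:7](=[O:10])[C:5](=[O:3])[O:9]2)c1>>O=Cc1cccc([C:8]([CH:4]=[C:7]=[O:10])=[O:9])c1.[C-:5]#[O+:3]`: O9-C5 and C5-C7 break, and no new bond forms between atoms that started apart. C4-C8 drops to a single bond, while C7-C4 and O9-C8 each rise to a double bond. C5-O3 becomes the triple bond of carbon monoxide. As drawn, from left to right, this step is a loss of carbon monoxide from a furan-2,3-dione to an alpha-oxoketene. Reading the reactant: a five-membered ring of C8, C4, C7, C5 and O9, with O3 on C5, O10 on C7, and the aryl ring with its aldehyde group on C8. None of the bonds inside the aryl ring changes.

The saddle point and the minima on both sides were optimised at B3LYP-D3(BJ)/def2-SVP, in the gas phase. Every other level here is a single point on those geometries. Open questions for my notes: how high is this barrier at the optimisation level? What does each single point put on the same saddle point? How far does each of those sit from the optimisation level's value?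

For the numbers, what follows is electronic energy at B3LYP-D3(BJ)/def2-SVP in the gas phase wherever nothing else is named, with each barrier counted from the reactant at its lowest located minimum. The optimisation level itself has a barrier of 27.5 kcal/mol in electronic energy above the reactant at its lowest located minimum at B3LYP-D3(BJ)/def2-SVP in the gas phase. Single points now, one functional at a time, one basis set after another. The opening entry comes to a barrier of 26.8 kcal/mol in electronic energy above the reactant at its lowest located minimum at B3LYP/6-31G(d)//B3LYP-D3(BJ)/def2-SVP in the gas phase. The other basis set gives a barrier of 27.8 kcal/mol in electronic energy above the reactant at its lowest located minimum at B3LYP/def2-SVP//B3LYP-D3(BJ)/def2-SVP in the gas phase. For the next functional, the calculation on those geometries comes to a barrier of 30.2 kcal/mol in electronic energy above the reactant at its lowest located minimum at M06-2X/6-31G(d)//B3LYP-D3(BJ)/def2-SVP in the gas phase. Its other basis set gives a barrier of 27.6 kcal/mol in electronic energy above the reactant at its lowest located minimum at M06-2X/6-311+G(d,p)//B3LYP-D3(BJ)/def2-SVP in the gas phase. The remaining level carries a barrier of 29.3 kcal/mol in electronic energy above the reactant at its lowest located minimum at ωB97X-D/def2-TZVP//B3LYP-D3(BJ)/def2-SVP in the gas phase.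

Now the reaction energies, as a separate question, with the levels in the same order. The optimisation level itself has a reaction energy of 21.1 kcal/mol in electronic energy between the separate, relaxed molecules of the two sides at B3LYP-D3(BJ)/def2-SVP in the gas phase. The opening single point comes to a reaction energy of 18.4 kcal/mol in electronic energy between the separate, relaxed molecules of the two sides at B3LYP/6-31G(d)//B3LYP-D3(BJ)/def2-SVP in the gas phase. The other basis set gives a reaction energy of 18.1 kcal/mol in electronic energy between the separate, relaxed molecules of the two sides at B3LYP/def2-SVP//B3LYP-D3(BJ)/def2-SVP in the gas phase. For the next functional, the calculation on those geometries comes to a reaction energy of 19.1 kcal/mol in electronic energy between the separate, relaxed molecules of the two sides at M06-2X/6-31G(d)//B3LYP-D3(BJ)/def2-SVP in the gas phase. Its other basis set gives a reaction energy of 12.7 kcal/mol in electronic energy between the separate, relaxed molecules of the two sides at M06-2X/6-311+G(d,p)//B3LYP-D3(BJ)/def2-SVP in the gas phase. The remaining level carries a reaction energy of 15.4 kcal/mol in electronic energy between the separate, relaxed molecules of the two sides at ωB97X-D/def2-TZVP//B3LYP-D3(BJ)/def2-SVP in the gas phase.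

Back to the barrier, for the shifts, one level at a time. To open, set against B3LYP-D3(BJ)/def2-SVP, B3LYP/6-31G(d)//B3LYP-D3(BJ)/def2-SVP moves the barrier, counted from the reactant at its lowest located minimum, by 0.7 kcal/mol, which counts as about the same, both in electronic energy in the gas phase. Next, set against B3LYP-D3(BJ)/def2-SVP, B3LYP/def2-SVP//B3LYP-D3(BJ)/def2-SVP moves the barrier, counted from the reactant at its lowest located minimum, by 0.3 kcal/mol, which counts as about the same, both in electronic energy in the gas phase. For the next functional, set against B3LYP-D3(BJ)/def2-SVP, M06-2X/6-31G(d)//B3LYP-D3(BJ)/def2-SVP raises the barrier, counted from the reactant at its lowest located minimum, by 2.7 kcal/mol, both in electronic energy in the gas phase. With its other basis set, set against B3LYP-D3(BJ)/def2-SVP, M06-2X/6-311+G(d,p)//B3LYP-D3(BJ)/def2-SVP moves the barrier, counted from the reactant at its lowest located minimum, by 0.1 kcal/mol, which counts as about the same, both in electronic energy in the gas phase. Finally, set against B3LYP-D3(BJ)/def2-SVP, ωB97X-D/def2-TZVP//B3LYP-D3(BJ)/def2-SVP raises the barrier, counted from the reactant at its lowest located minimum, by 1.8 kcal/mol, both in electronic energy in the gas phase.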